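In `FC(F)(F)C[C@@:5]1([Cl:9])[N:6]=[N:7]1` the reacting atoms form a three-membered ring of C5, N6 and N7, with N6 and N7 joined by a double bond. C5 is the one carbon of that ring. It carries two further groups: the chlorine atom Cl9 and a methylene group. That methylene group in turn bears a trifluoromethyl group, which stands outside the ring. N6 and N7 carry no substituents at all.

The change is drawn as `FC(F)(F)C[C@@:5]1([Cl:9])[N:6]=[N:7]1>>FC(F)(F)C[C:5][Cl:9].[N:6]#[N:7]`. The step drawn here, read from left to right, is a loss of dinitrogen from a diazirine to a carbene. Reading the two sides against each other, C5-N6 breaks and C5-N7 breaks, so the ring opens and N6 and N7 leave as a molecule of their own, drawn with a triple bond. C5 stays behind with Cl9 and the methylene group, and its count of drawn bonds goes from four to two.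

How high is the saddle point on this path? From which point is that height counted, and how far does the number move when the level of theory changes?

For the convention used here: unless something else is named, an energy here is an electronic energy at ωB97M-V/def2-TZVP on geometries from B3LYP-D3(BJ)/def2-SVP in the gas phase, and a barrier is counted from the reactant at its lowest located minimum. On that footing the calculation finds a barrier of 35.5 kcal/mol in electronic energy above the reactant at its lowest located minimum at ωB97M-V/def2-TZVP//B3LYP-D3(BJ)/def2-SVP in the gas phase.

The step starts from one molecule, so no complex of two partners enters the count. The path itself has a barrier of 35.5 kcal/mol in electronic energy above the minimum at the reactant end of the path at ωB97M-V/def2-TZVP//B3LYP-D3(BJ)/def2-SVP in the gas phase.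

Now the level of theory. The geometries stay as they are, and only the energy evaluated on them changes. The barrier in electronic energy above the reactant at its lowest located minimum in the gas phase, always with the saddle point and the minima on both sides as optimised at B3LYP-D3(BJ)/def2-SVP, comes to 34.8 kcal/mol at B3LYP-D3(BJ)/def2-SVP, 30.3 kcal/mol at B3LYP-D3(BJ)/def2-TZVP, 38.7 kcal/mol at ωB97X-D/6-311+G(d,p) and 35.5 kcal/mol at ωB97M-V/def2-TZVP. Each of the other levels also has its shift against the level that produced the geometries. Within the first functional, going from B3LYP-D3(BJ)/def2-SVP to B3LYP-D3(BJ)/def2-TZVP//B3LYP-D3(BJ)/def2-SVP, in electronic energy in the gas phase, lowers the barrier, counted from the reactant at its lowest located minimum, by 4.5 kcal/mol. Next, going from B3LYP-D3(BJ)/def2-SVP to ωB97X-D/6-311+G(d,p)//B3LYP-D3(BJ)/def2-SVP, in electronic energy in the gas phase, raises the barrier, counted from the reactant at its lowest located minimum, by 3.9 kcal/mol.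

Where does the step lead? Its products are the carbene `FC(F)(F)C[C]Cl` and dinitrogen, `N#N`. The step has a 7.7 kcal/mol reaction energy in electronic energy between the minima at the two ends of the path at ωB97M-V/def2-TZVP//B3LYP-D3(BJ)/def2-SVP in the gas phase. It also shows a 12.9 kcal/mol reaction energy in electronic energy between the minima at the two ends of the path at B3LYP-D3(BJ)/def2-SVP in the gas phase.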